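In `CC(=O)[CH:4]=[N+:2]=[N-:3].N#C[C:8]#[C:5]C#N>>CC(=O)[C@H:4]1[N:2]=[N:3][C:5](C#N)=[C:8]1C#N`, an acetyl group sits on the reacting carbon C4 of the left-hand molecule, and a cyano group sits on each of the reacting carbons C5 and C8 of the right-hand molecule. As drawn, from left to right, this step is a 1,3-dipolar cycloaddition of a diazo compound to an alkyne.

The left-hand molecule carries a chain of three reacting atoms: C4, N2 and N3. C4 bears one hydrogen and the acetyl group, which is attached through its carbonyl carbon, so a carbonyl group stands directly next to this reacting carbon. C4 is joined to N2 by a double bond. N2 carries the formal positive charge and is joined by a double bond to the terminal atom N3, which carries the formal negative charge. In the right-hand molecule, C8 and C5 are joined by a triple bond, and each is attached to the carbon of its cyano group. With one such group at each end, this molecule is symmetric as drawn.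

Two bonds form, each joining one end of the chain to one carbon of the alkyne: C4-C8 and N3-C5. C4-N2 drops to a single bond, and the triple bond C8-C5 becomes a double bond. N2-N3 is drawn as a double bond on both sides of the arrow. The carbonyl group and the two cyano groups are drawn the same on both sides as well. At the saddle point, the reacting atoms form a ring of five atoms.

The product holds a new ring through C4, N2, N3, C5 and C8, and it carries no formal charges. C4 is now a stereocentre, bearing hydrogen, the acetyl group, N2 and C8.

In this class two molecules meet at the saddle point; level, geometries and harmonic frequencies: B3LYP-D3(BJ)/def2-SVP; ideal gases, 298.15 K, 1 atm each; barriers count from the separated molecules. A Gibbs free energy of activation adds to the electronic barrier the changes in zero-point energy, thermal enthalpy and, times minus the temperature, entropy. The barrier goes from 11.9 kcal/mol in electronic energy to 23.7 kcal/mol in free energy: by +11.8 kcal/mol. The entropy term alone comes to +11.7 kcal/mol: at the saddle point two molecules move as one unit, and free motion has turned into vibration. Over 227 counted reactions of the class: a median of +12.8 kcal/mol, +11.6 kcal/mol to +14.4 kcal/mol for four in five; here it lies inside that range. A margin of 1.6 kcal/mol around the electronic barrier plus 12.8 kcal/mol took in at least four in five of these reactions: keep it for a further reaction. Here: 11.9 kcal/mol plus 12.8 kcal/mol makes 24.7 kcal/mol, against 23.7 kcal/mol computed: 1.0 kcal/mol apart, inside the margin.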